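Start with the drawing: `C[C:4](C)=[S+:3][O-:7].CCOC[C:2]#[CH:1]>>CCOC[C:2]1=[CH:1][O:7][S:3][C:4]1(C)C`. C4 carries two methyl groups and is double-bonded to S3. S3 also holds O7, with the plus charge on S3 and the minus charge on O7. On the other partner, C1 is the alkyne end that carries a hydrogen, and C2 carries the ethoxymethyl group.

As drawn, from left to right, this step is a 1,3-dipolar cycloaddition of a sulfine (a thiocarbonyl oxide) to an alkyne. Two bonds form, C4-C2 and O7-C1. C4-S3 drops to a single bond and C2-C1 drops to a double bond. The drawn product holds a five-membered ring of C1, C2, C4, S3 and O7.

At the saddle point, the reacting atoms form a ring of five atoms. That saddle point and the minima on both sides were optimised at B3LYP-D3(BJ)/def2-SVP, and each other level is a single point on those geometries. How high is the barrier for this step, and how far does the number differ from level to level? The level is B3LYP-D3(BJ)/def2-SVP in the gas phase, the energies are given in electronic energy and a barrier is counted from the separated molecules, unless something else is named.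

The first change is of basis set alone, with the functional kept. In electronic energy in the gas phase, the change from B3LYP-D3(BJ)/def2-SVP to B3LYP-D3(BJ)/def2-TZVP//B3LYP-D3(BJ)/def2-SVP raises the barrier, counted from the separated molecules, by 8.1 kcal/mol. The second takes another functional and keeps that basis set. In electronic energy in the gas phase, the change from B3LYP-D3(BJ)/def2-SVP to PBE0-D3(BJ)/def2-TZVP//B3LYP-D3(BJ)/def2-SVP raises the barrier, counted from the separated molecules, by 7.0 kcal/mol. The third keeps the basis set of the geometry's own level and takes a third functional. In electronic energy in the gas phase, the change from B3LYP-D3(BJ)/def2-SVP to ωB97X-D/def2-SVP//B3LYP-D3(BJ)/def2-SVP raises the barrier, counted from the separated molecules, by 4.7 kcal/mol.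

Now the barriers themselves, in the same order of levels. The barrier in electronic energy above the separated molecules in the gas phase, always with the saddle point and the minima on both sides as optimised at B3LYP-D3(BJ)/def2-SVP, comes to 14.2 kcal/mol at B3LYP-D3(BJ)/def2-SVP, 22.3 kcal/mol at B3LYP-D3(BJ)/def2-TZVP, 21.2 kcal/mol at PBE0-D3(BJ)/def2-TZVP and 18.9 kcal/mol at ωB97X-D/def2-SVP.

What about the far end of the step, the ring product `CCOCC1=COSC1(C)C`? The calculation starts with a reaction energy of -61.7 kcal/mol at B3LYP-D3(BJ)/def2-SVP in the gas phase, in electronic energy, between the separate, relaxed molecules of the two sides. Next in the order stands a reaction energy of -42.5 kcal/mol at B3LYP-D3(BJ)/def2-TZVP//B3LYP-D3(BJ)/def2-SVP in the gas phase, in electronic energy, between the separate, relaxed molecules of the two sides. After that comes a reaction energy of -50.5 kcal/mol at PBE0-D3(BJ)/def2-TZVP//B3LYP-D3(BJ)/def2-SVP in the gas phase, in electronic energy, between the separate, relaxed molecules of the two sides. The fourth entry is a reaction energy of -66.2 kcal/mol at ωB97X-D/def2-SVP//B3LYP-D3(BJ)/def2-SVP in the gas phase, in electronic energy, between the separate, relaxed molecules of the two sides.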